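`C[C:4]#[N+:5][N-:10]/[C:6](C)=[C:1](/Cl)[CH3:9]`

The bonds to be made and broken are those of H9 in `C[C:4]#[N+:5][N-:10]/[C:6](C)=[C:1](/Cl)[CH3:9]>>C/[CH:4]=[N:5]/[N:10]=[C:6](/C)[C:1](Cl)=[CH2:9]`: H9-C4 forms and H9-C9 breaks. H9 starts on the methyl carbon C9, which hangs on C1 beside the chlorine, and ends on C4, the carbon of the nitrile imine that carries the other methyl group. The chain between them is redrawn in the same step. C9-C1 rises to a double bond, C6-N10 rises to a double bond, C1-C6 drops to a single bond, and C4-N5 drops from a triple to a double bond.

As drawn, from left to right, this step is a [1,6] shift of hydrogen from a methyl group, cis to the dipole on the far carbon of the vinyl group, to the nitrile carbon of an N-vinyl nitrile imine, giving an azine.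

This shift is one of two rival steps of this nitrile imine, and this calculation does not show it to beat the other, ring closure to a 4H-pyrazole.

How high is the saddle point between the two ends, and how many different numbers can that one saddle point carry?

Unless the sentence names something else, read every energy as electronic energy at ωB97M-V/def2-TZVP on geometries from B3LYP-D3(BJ)/def2-SVP in the gas phase and every barrier as measured from the reactant at its lowest located minimum. Taken that way, the passage of H9 from C9 to C4 costs a 25.4 kcal/mol barrier at ωB97M-V/def2-TZVP//B3LYP-D3(BJ)/def2-SVP in the gas phase, in electronic energy, above the reactant at its lowest located minimum.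

That figure is the bare electronic energy. What becomes of it once the vibrations of the molecule enter, beginning with their zero-point energy? The calculation has a 22.5 kcal/mol barrier at ωB97M-V/def2-TZVP//B3LYP-D3(BJ)/def2-SVP in the gas phase, in electronic energy with zero-point energy, above the reactant at its lowest located minimum.

And the next kind of energy along, enthalpy? Here the saddle point comes with a 21.6 kcal/mol barrier at ωB97M-V/def2-TZVP//B3LYP-D3(BJ)/def2-SVP in the gas phase, in enthalpy, above the reactant at its lowest located minimum.

Which number belongs to free energy, with every vibration treated as harmonic? The computed value is a 24.0 kcal/mol barrier at ωB97M-V/def2-TZVP//B3LYP-D3(BJ)/def2-SVP in the gas phase, in free energy (harmonic, 1 atm), above the reactant at its lowest located minimum.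

The soft vibrations can be handled in another way. The treatment of low modes after Grimme gives each vibration an entropy lying between that of a harmonic oscillator and that of a free rotor, the softer the vibration the closer to the rotor, while zero-point energy and enthalpy stay harmonic. Handled like this, the saddle point carries a 23.5 kcal/mol barrier at ωB97M-V/def2-TZVP//B3LYP-D3(BJ)/def2-SVP in the gas phase, in free energy (low modes after Grimme, 1 atm), above the reactant at its lowest located minimum.

What remains is the standard state. The harmonic treatment, taken to the other standard state, gives a 24.0 kcal/mol barrier at ωB97M-V/def2-TZVP//B3LYP-D3(BJ)/def2-SVP in the gas phase, in free energy (harmonic, 1 M), above the reactant at its lowest located minimum. The treatment after Grimme, taken there too, gives a 23.5 kcal/mol barrier at ωB97M-V/def2-TZVP//B3LYP-D3(BJ)/def2-SVP in the gas phase, in free energy (low modes after Grimme, 1 M), above the reactant at its lowest located minimum.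

Where does the step lead? It leads to the azine `[CH2:9]=[C:1](Cl)/[C:6](C)=[N:10]\[N:5]=[CH:4]\C`, with the former H9 on C4 and a methylene end on C1.

The step has a -21.2 kcal/mol reaction energy at B3LYP-D3(BJ)/def2-SVP in the gas phase, in electronic energy, between the minima at the two ends of the path.

It also has a -26.7 kcal/mol reaction energy at ωB97M-V/def2-TZVP//B3LYP-D3(BJ)/def2-SVP in the gas phase, in electronic energy, between the minima at the two ends of the path.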